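`CC(C)(C)O[C:2]([S:7][CH2:5][CH:9]=[CH2:4])=[CH2:1]`

C2 is the busiest carbon of the reactant: it carries a tert-butoxy group through oxygen, the sulfur atom S7, and a double bond to the terminal methylene carbon C1. S7 in turn bears an allyl group, attached through its methylene carbon C5, with C9 as the inner methine and C4 as the terminal alkene carbon. The step as drawn is `CC(C)(C)O[C:2]([S:7][CH2:5][CH:9]=[CH2:4])=[CH2:1]>>CC(C)(C)O[C:2](=[S:7])[CH2:1][CH2:4][CH:9]=[CH2:5]`. Reading along the reactant from C1 gives the chain C1, C2, S7, C5, C9, C4. Two carbon-carbon double bonds stand at the ends of this six-atom chain, and the single bond S7-C5 lies in its middle. The two ends, C1 and C4, are both unsubstituted methylene carbons. In the product these two ends are joined, so the allyl group has passed from sulfur to carbon and is now attached through C4, the carbon at the opposite end from its old point of attachment. C5, once bonded to sulfur, has become the terminal methylene carbon of a new alkene. C2 now holds S7 as a thiocarbonyl sulfur, and the tert-butoxy group remains on it, untouched by any of the bond changes. This is the bond reorganisation of a thio-Claisen rearrangement. At the saddle point the reacting atoms form a ring of six atoms with a boat shape. How high is the barrier for this shift?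

Energies are electronic, at B3LYP-D3(BJ)/def2-SVP; the barrier is counted from the minimum at the reactant end of the path; each number in a solvent rests on single points at the gas-phase geometries and is set against the gas phase; 0.5 kcal/mol or less counts as about the same. The calculation gives a barrier of 19.1 kcal/mol in the gas phase. S7 is the only heteroatom among the reacting atoms. With the conductor-like model, acetonitrile lowers the barrier by 0.1 kcal/mol; toluene leaves it unchanged to the tenth of a kcal/mol: both count as about the same as in the gas phase. With SMD, acetonitrile lowers the barrier by 0.3 kcal/mol; toluene lowers it by 0.3 kcal/mol: both count as about the same as in the gas phase. For each solvent the two continuum models, the conductor-like one and SMD, give barriers within 0.5 kcal/mol of each other. By charge is meant the IAO charge. The labelled atoms are, as drawn, the alkene carbons C1 and C2, the sulfur S7 and the three allyl carbons C5, C9 and C4; at them C1-C4 forms, S7-C5 breaks, C2-S7 rises to a double bond, C5-C9 rises to a double bond, C1-C2 drops to a single bond and C9-C4 drops to a single bond. Signs aside, the labelled atoms bear about as much charge at the transition state as at the reactant end of the path. Take 100 steps computed alike whose labelled atoms bear about as much charge, signs aside, at the transition state: acetonitrile in the conductor-like model lowers the barrier in 54 of them, leaves it about the same in 33 and raises it in 13; this step is among the 33 with about the same barrier; in SMD acetonitrile leaves this step's barrier about the same.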